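`[RhH2+:6]<-1<-2(<-[P:8](C)(C)CCC[P:2]2(C)C)(<-[CH2:1]=[CH:7]1[C@@H]1[O:3]C(=N[C@H]1S)c1ccc(Br)cc1)<-[OH:4]C`

Start with the organic partner: a five-membered ring holding O3 and a nitrogen, with a bromophenyl group on the carbon between those two, a thiol group on the carbon beside the nitrogen, and a vinyl group on the carbon beside O3. That vinyl group sits side-on on Rh6 through C1 and C7. Here is the step: `[RhH2+:6]<-1<-2(<-[P:8](C)(C)CCC[P:2]2(C)C)(<-[CH2:1]=[CH:7]1[C@@H]1[O:3]C(=N[C@H]1S)c1ccc(Br)cc1)<-[OH:4]C>>[RhH+:6]<-1([C@H:7]([C@H]2[C@@H](N=C([O:3]2)c2ccc(Br)cc2)S)[CH3:1])(<-[OH:4]C)<-[P:2](C)(CCC[P:8]1(C)C)C`

What happens here is a hydride shift from a cationic rhodium dihydride to the end carbon of a bound alkene. What else sits on the metal? At the start Rh6 bears bis(dimethylphosphino)propane and methanol. The propane chain joins P2 and P8, closing a six-membered ring with Rh6, and each phosphorus carries two methyl groups. A second hydrogen on Rh6 bears no number and stays on the metal throughout. The source of energies and geometries is the neural network potential OrbMol v2. And the overall charge? The complex is a singly charged cation, taken without a counterion.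

Which atoms travel? In the end drawing C1 has become a methyl group on C7, and C7 alone is bonded to Rh6. Now the questions the drawing leaves open. How does the alkene lie against the hydride? At the start the alkene is already lined up with the bond from Rh6 to H6. Does the metal truly let go of the new methyl group? The drawing omits it, but at the end H6 and C1 are still held by Rh6, an agostic contact. Can the ligands sit in other arrangements? Forms with the ligands rearranged were not computed.

Follow the bonds through the three points. C1-H6 forms, and Rh6-H6 and Rh6-C1 pass into an agostic contact. In the first minimum Rh6-H6 is 1.57 Å, at the transition state 1.61 Å, in the second minimum 1.87 Å, and in the first minimum Rh6-C1 is 2.24 Å, at the saddle point 2.24 Å, in the second minimum 2.34 Å. In the second minimum C1-H6 measures 1.17 Å. No length is given for C1-H6 in the transition state, where the method is less certain. C7-C1 goes from 1.39 Å through 1.42 Å in the transition state to 1.50 Å. Rh6-C7 goes from 2.17 Å in the transition state to 2.08 Å in the second minimum. What do the phosphorus atoms do? At the saddle point Rh6-P8 comes to 2.33 Å; it is 2.37 Å in the first minimum and 2.23 Å in the second minimum, and in the first minimum Rh6-P2 is 2.28 Å, at the saddle point 2.30 Å, in the second minimum 2.35 Å. Does the methanol reach the organic partner? The contact H4···O3 measures 1.7 Å in the transition structure, against 1.8 Å in the first minimum and 1.7 Å in the second minimum.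

Now for the energies. OrbMol v2 aims to copy ωB97M-V/def2-TZVPD; a small network trained at that level on similar steps corrected its electronic energies. Zero-point energy is missing from the electronic energies, and a hydrogen moves in this step. The scale is gas-phase electronic energy, from the first minimum. The step passes over a saddle point 1.9 kcal/mol above the start. The path was followed from one starting conformer. The end lies 5.7 kcal/mol below the start. Count also 7.6 kcal/mol for the reverse step. How much weight can you put on these figures? In one direction, forward or back, the barrier lies near the method's error.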